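In `[OH+]=C([CH:7]=[CH2:4])/[C:2](Cl)=[CH:6]/C(F)(F)F>>OC1=[C:2](Cl)[C@H:6](C(F)(F)F)[CH2:4][CH+:7]1` one bond has to be made, C4-C6, and no bond is broken outright. C4 is the methylene end of the vinyl arm and C6 is the carbon bearing the trifluoromethyl group on the other arm, so the new bond ties the two arms together. As drawn, C4-C7 drops to a single bond and C2-C6 drops to a single bond, as does the carbonyl C=O, while the bond from the carbonyl carbon to C2 rises to a double bond. The formal positive charge starts on the oxygen and ends on C7. The product holds a five-membered ring carrying a hydroxyl group, a chlorine and a trifluoromethyl group.

As drawn, from left to right, this step is a Nazarov cyclisation.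

For someone planning to make this ring, the first question is plain: how high is the climb to close it? And since one saddle point can be quoted in several ways, which figures go by the name of the barrier, and how far apart do they sit?

To keep the books straight, the level is ωB97M-V/def2-TZVP//B3LYP-D3(BJ)/def2-SVP in the gas phase and the energies are given in electronic energy, unless something else is named; a barrier is counted from the reactant at its lowest located minimum. Closing C4-C6 meets a barrier in electronic energy above the reactant at its lowest located minimum at ωB97M-V/def2-TZVP//B3LYP-D3(BJ)/def2-SVP in the gas phase that comes to 16.6 kcal/mol.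

Now put the vibrations in, one term at a time. With zero-point energy counted, the step shows a barrier in electronic energy with zero-point energy above the reactant at its lowest located minimum at ωB97M-V/def2-TZVP//B3LYP-D3(BJ)/def2-SVP in the gas phase that comes to 16.1 kcal/mol. The enthalpy scale gives a barrier in enthalpy above the reactant at its lowest located minimum at ωB97M-V/def2-TZVP//B3LYP-D3(BJ)/def2-SVP in the gas phase that comes to 15.5 kcal/mol. On the level of the geometries, going from electronic energy to enthalpy at B3LYP-D3(BJ)/def2-SVP in the gas phase lowers the barrier, counted from the reactant at its lowest located minimum, by 1.1 kcal/mol.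

The free energy of activation is the gap in free energy between the saddle point and the starting minimum, the quantity that sets the rate of a step. On that scale the ring closure shows a barrier in free energy (harmonic, 1 atm) above the reactant at its lowest located minimum at ωB97M-V/def2-TZVP//B3LYP-D3(BJ)/def2-SVP in the gas phase that comes to 17.2 kcal/mol. Handling the low modes after Grimme gives a barrier in free energy (low modes after Grimme, 1 atm) above the reactant at its lowest located minimum at ωB97M-V/def2-TZVP//B3LYP-D3(BJ)/def2-SVP in the gas phase that comes to 16.8 kcal/mol. Switching the standard state with harmonic modes gives a barrier in free energy (harmonic, 1 M) above the reactant at its lowest located minimum at ωB97M-V/def2-TZVP//B3LYP-D3(BJ)/def2-SVP in the gas phase that comes to 17.2 kcal/mol. Switching it with the Grimme treatment gives a barrier in free energy (low modes after Grimme, 1 M) above the reactant at its lowest located minimum at ωB97M-V/def2-TZVP//B3LYP-D3(BJ)/def2-SVP in the gas phase that comes to 16.8 kcal/mol.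

Next, hold the structures still and swap only the method that prices them. With the saddle point and the minima on both sides kept as optimised at B3LYP-D3(BJ)/def2-SVP, the barrier in electronic energy above the reactant at its lowest located minimum in the gas phase comes to 15.6 kcal/mol at B3LYP-D3(BJ)/def2-SVP, 14.9 kcal/mol at B3LYP-D3(BJ)/6-31G(d), 14.1 kcal/mol at PBE0-D3(BJ)/def2-SVP, 16.8 kcal/mol at ωB97X-D/def2-TZVP and 16.6 kcal/mol at ωB97M-V/def2-TZVP. Each of these can also be read against the level that made the geometries. With the functional kept, going from B3LYP-D3(BJ)/def2-SVP to B3LYP-D3(BJ)/6-31G(d)//B3LYP-D3(BJ)/def2-SVP, in electronic energy in the gas phase, moves the barrier, counted from the reactant at its lowest located minimum, by 0.7 kcal/mol, which counts as about the same. With a new functional on the same basis set, going from B3LYP-D3(BJ)/def2-SVP to PBE0-D3(BJ)/def2-SVP//B3LYP-D3(BJ)/def2-SVP, in electronic energy in the gas phase, lowers the barrier, counted from the reactant at its lowest located minimum, by 1.5 kcal/mol. With both functional and basis set replaced, going from B3LYP-D3(BJ)/def2-SVP to ωB97X-D/def2-TZVP//B3LYP-D3(BJ)/def2-SVP, in electronic energy in the gas phase, raises the barrier, counted from the reactant at its lowest located minimum, by 1.2 kcal/mol.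

That leaves the question of where the step leads once the ring is shut.

The ring closure has a -19.9 kcal/mol reaction energy in electronic energy between the minima at the two ends of the path at ωB97M-V/def2-TZVP//B3LYP-D3(BJ)/def2-SVP in the gas phase.

This closure also shows a -19.3 kcal/mol reaction energy in electronic energy between the minima at the two ends of the path at B3LYP-D3(BJ)/def2-SVP in the gas phase.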